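Two new bonds have to be made in `Cl[C:7]([CH:1]=[CH2:4])=[CH2:8].c1ccc([C:9](c2ccccc2)=[S:5])cc1>>Cl[C:7]1=[CH:1][CH2:4][C:9](c2ccccc2)(c2ccccc2)[S:5][CH2:8]1`: C4-C9 and C8-S5. One joins carbon to carbon, the other carbon to sulfur. C4 and C8 are the two methylene ends of the chlorine-bearing diene, C9 is the thiocarbonyl carbon with its two phenyl groups, and S5 is the sulfur attached to it. The chlorine stays on C7 throughout. As drawn, C9-S5 drops to a single bond, C4-C1 drops to a single bond and C7-C8 drops to a single bond, while C1-C7 rises to a double bond. The product as drawn is a six-membered ring of five carbons and one sulfur, and both phenyl groups remain on one ring carbon. The step drawn here, read from left to right, is a hetero-Diels-Alder reaction of a diene with a thiocarbonyl compound.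

The saddle point of this step and the minima on both sides were optimised at B3LYP-D3(BJ)/def2-SVP, and every other level named below is a single point on those geometries. How high does the saddle point lie above the two separated molecules? What energy separates the two sides of the step? And how far do these two numbers differ from one level to another? To begin with the geometry's own level, here the level is B3LYP-D3(BJ)/def2-SVP in the gas phase, energies are told in electronic energy and a barrier is measured from the separated molecules, save where something else is named. The optimised saddle point carries a 9.1 kcal/mol barrier at B3LYP-D3(BJ)/def2-SVP in the gas phase, in electronic energy, above the separated molecules. Between the two ends of the step stands a -32.7 kcal/mol reaction energy at B3LYP-D3(BJ)/def2-SVP in the gas phase, in electronic energy, between the separate, relaxed molecules of the two sides.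

The first single point exchanges the basis set. This calculation yields a 10.1 kcal/mol barrier at B3LYP-D3(BJ)/6-31G(d)//B3LYP-D3(BJ)/def2-SVP in the gas phase, in electronic energy, above the separated molecules. Its counterpart for the two ends of the step is a -31.7 kcal/mol reaction energy at B3LYP-D3(BJ)/6-31G(d)//B3LYP-D3(BJ)/def2-SVP in the gas phase, in electronic energy, between the separate, relaxed molecules of the two sides.

The next single point stays on that same basis set. The saddle point now carries a 24.4 kcal/mol barrier at B3LYP/6-31G(d)//B3LYP-D3(BJ)/def2-SVP in the gas phase, in electronic energy, above the separated molecules. For the two sides, the figure is a -19.0 kcal/mol reaction energy at B3LYP/6-31G(d)//B3LYP-D3(BJ)/def2-SVP in the gas phase, in electronic energy, between the separate, relaxed molecules of the two sides. With B3LYP-D3(BJ)/def2-SVP as the reference, B3LYP/6-31G(d)//B3LYP-D3(BJ)/def2-SVP gives a barrier, counted from the separated molecules, that is 15.3 kcal/mol higher, in electronic energy in the gas phase.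

The last single point uses another functional on that basis set. Here the saddle point comes out with a 13.8 kcal/mol barrier at M06-2X/6-31G(d)//B3LYP-D3(BJ)/def2-SVP in the gas phase, in electronic energy, above the separated molecules. The two ends of the step are separated by a -37.5 kcal/mol reaction energy at M06-2X/6-31G(d)//B3LYP-D3(BJ)/def2-SVP in the gas phase, in electronic energy, between the separate, relaxed molecules of the two sides. With B3LYP-D3(BJ)/def2-SVP as the reference, M06-2X/6-31G(d)//B3LYP-D3(BJ)/def2-SVP gives a barrier, counted from the separated molecules, that is 4.7 kcal/mol higher, in electronic energy in the gas phase.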